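I start with the ring of reacting atoms, the place where the bonds change. The step as drawn is `CC[N+:8](=[CH2:9])[O-:1].CC(C)/[CH:2]=[CH:6]\C>>CC[N:8]1[CH2:9][C@H:6](C)[C@H:2](C(C)C)[O:1]1`.

As drawn, from left to right, this step is a 1,3-dipolar cycloaddition of a nitrone to an alkene.

I read the ends off the structures. In the first molecule, N8 carries the positive charge and O1 the negative one. C9 is the methylene end, joined to N8 by a double bond. In the second molecule, C2 carries the isopropyl group and C6 the methyl group, with a double bond between them. In the product, C9-C6 is a new bond. O1-C2 is a new bond too. C9-N8 drops to a single bond. C6-C2 drops to a single bond.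

At the saddle point the reacting atoms form a ring of five atoms: O1, N8, C9, C6 and C2. The transition state is endo. The saddle point and the minima on both sides were optimised at B3LYP-D3(BJ)/def2-SVP, in gas phase. The other levels are single points on those geometries.

Two questions are open. How high is the barrier at each level? How far does each of those numbers stand from the one at the geometry's own level?

Energies are given in electronic energy at B3LYP-D3(BJ)/def2-SVP in the gas phase and a barrier is counted from the separated molecules, unless something else is named. I begin with the reference: the calculation gives a barrier of 9.0 kcal/mol at B3LYP-D3(BJ)/def2-SVP in the gas phase, in electronic energy, above the separated molecules. Now I keep the geometries and change the level. First comes a barrier of 11.3 kcal/mol at ωB97X-D/def2-SVP//B3LYP-D3(BJ)/def2-SVP in the gas phase, in electronic energy, above the separated molecules. Then I take a barrier of 15.0 kcal/mol at ωB97M-V/def2-TZVP//B3LYP-D3(BJ)/def2-SVP in the gas phase, in electronic energy, above the separated molecules. I finish the barriers with a barrier of 13.8 kcal/mol at M06-2X/6-311+G(d,p)//B3LYP-D3(BJ)/def2-SVP in the gas phase, in electronic energy, above the separated molecules.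

Now the product side, in the same sequence. I begin with a -31.8 kcal/mol reaction energy at B3LYP-D3(BJ)/def2-SVP in the gas phase, in electronic energy, between the separate, relaxed molecules of the two sides. Next comes a -38.7 kcal/mol reaction energy at ωB97X-D/def2-SVP//B3LYP-D3(BJ)/def2-SVP in the gas phase, in electronic energy, between the separate, relaxed molecules of the two sides. Then I write down a -36.0 kcal/mol reaction energy at ωB97M-V/def2-TZVP//B3LYP-D3(BJ)/def2-SVP in the gas phase, in electronic energy, between the separate, relaxed molecules of the two sides. The last entry is a -36.7 kcal/mol reaction energy at M06-2X/6-311+G(d,p)//B3LYP-D3(BJ)/def2-SVP in the gas phase, in electronic energy, between the separate, relaxed molecules of the two sides.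

That leaves the second question. I go back to the barriers and take the shifts one at a time.

With B3LYP-D3(BJ)/def2-SVP as the reference, ωB97X-D/def2-SVP//B3LYP-D3(BJ)/def2-SVP gives a barrier, counted from the separated molecules, that is 2.3 kcal/mol higher, in electronic energy in the gas phase.

On to the next one. With B3LYP-D3(BJ)/def2-SVP as the reference, ωB97M-V/def2-TZVP//B3LYP-D3(BJ)/def2-SVP gives a barrier, counted from the separated molecules, that is 6.0 kcal/mol higher, in electronic energy in the gas phase.

One remains. With B3LYP-D3(BJ)/def2-SVP as the reference, M06-2X/6-311+G(d,p)//B3LYP-D3(BJ)/def2-SVP gives a barrier, counted from the separated molecules, that is 4.8 kcal/mol higher, in electronic energy in the gas phase.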